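Question: for the ring closure between `CC(C)(C)[C:7]#[N+:6][N-:9]C` and `Cl[C:2]#[CH:4]`, how high is the barrier at each of the levels applied to the same structures, and how does each number stand against that of the level of the geometry?

Two bonds have to be made. C7-C2 forms between the carbon that bears the tert-butyl group and the carbon that bears chlorine. N9-C4 forms between the nitrogen that bears the methyl group and the alkyne carbon that bears hydrogen. No bond is broken outright. C7-N6 is drawn triple in the reactant and is a ring bond in the product. C2-C4 is drawn triple in the alkyne and is likewise a ring bond in the product. N6 lies between C7 and N9, so the five atoms C7, N6, N9, C4 and C2 close a five-membered ring, and the product is `CC(C)(C)[c:7]1[n:6][n:9](C)[cH:4][c:2]1Cl`.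

The saddle point and the minima on both sides were optimised at B3LYP-D3(BJ)/def2-SVP in the gas phase; every other level is a single point on those structures. As a convention, what follows is electronic energy at B3LYP-D3(BJ)/def2-SVP in the gas phase wherever nothing else is named, with each barrier counted from the separated molecules. What does the climb to the saddle point cost at the geometry's own level, and what do the other levels make of it?

For this one saddle point, keeping the structures of the saddle point and of the minima on both sides as B3LYP-D3(BJ)/def2-SVP gave them, the barrier in electronic energy above the separated molecules in the gas phase is 2.6 kcal/mol at B3LYP-D3(BJ)/def2-SVP, 9.7 kcal/mol at B3LYP/def2-SVP, 5.8 kcal/mol at M06-2X/6-311+G(d,p), 5.2 kcal/mol at PBE0-D3(BJ)/def2-TZVP, 6.8 kcal/mol at ωB97X-D/6-311+G(d,p) and 8.7 kcal/mol at ωB97X-D/def2-TZVP.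

Next come the reaction energies. The geometry's own level gives a -117.4 kcal/mol reaction energy in electronic energy between the separate, relaxed molecules of the two sides at B3LYP-D3(BJ)/def2-SVP in the gas phase. Leaving out the D3(BJ) term yields a -109.7 kcal/mol reaction energy in electronic energy between the separate, relaxed molecules of the two sides at B3LYP/def2-SVP//B3LYP-D3(BJ)/def2-SVP in the gas phase. The third level returns a -117.4 kcal/mol reaction energy in electronic energy between the separate, relaxed molecules of the two sides at M06-2X/6-311+G(d,p)//B3LYP-D3(BJ)/def2-SVP in the gas phase. The fourth has a -119.8 kcal/mol reaction energy in electronic energy between the separate, relaxed molecules of the two sides at PBE0-D3(BJ)/def2-TZVP//B3LYP-D3(BJ)/def2-SVP in the gas phase. The remaining two levels differ in basis set alone: one gives a -119.3 kcal/mol reaction energy in electronic energy between the separate, relaxed molecules of the two sides at ωB97X-D/6-311+G(d,p)//B3LYP-D3(BJ)/def2-SVP in the gas phase, the other a -116.6 kcal/mol reaction energy in electronic energy between the separate, relaxed molecules of the two sides at ωB97X-D/def2-TZVP//B3LYP-D3(BJ)/def2-SVP in the gas phase.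

How does each barrier stand against the one belonging to the geometry? The differences are taken in the same order of levels. Set against B3LYP-D3(BJ)/def2-SVP, B3LYP/def2-SVP//B3LYP-D3(BJ)/def2-SVP raises the barrier, counted from the separated molecules, by 7.1 kcal/mol, both in electronic energy in the gas phase. Set against B3LYP-D3(BJ)/def2-SVP, M06-2X/6-311+G(d,p)//B3LYP-D3(BJ)/def2-SVP raises the barrier, counted from the separated molecules, by 3.2 kcal/mol, both in electronic energy in the gas phase. Set against B3LYP-D3(BJ)/def2-SVP, PBE0-D3(BJ)/def2-TZVP//B3LYP-D3(BJ)/def2-SVP raises the barrier, counted from the separated molecules, by 2.6 kcal/mol, both in electronic energy in the gas phase. Set against B3LYP-D3(BJ)/def2-SVP, ωB97X-D/6-311+G(d,p)//B3LYP-D3(BJ)/def2-SVP raises the barrier, counted from the separated molecules, by 4.2 kcal/mol, both in electronic energy in the gas phase. Set against B3LYP-D3(BJ)/def2-SVP, ωB97X-D/def2-TZVP//B3LYP-D3(BJ)/def2-SVP raises the barrier, counted from the separated molecules, by 6.2 kcal/mol, both in electronic energy in the gas phase.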